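For the step `COC(=O)C[C:7]#[N+:8][S-:9].c1cc([C:5]#[CH:4])ccn1>>COC(=O)C[c:7]1[n:8][s:9][cH:4][c:5]1-c1ccncc1`, what is the barrier, and how does the quoted number depend on the kind of energy and on the point from which it is counted?

Two bonds have to be made, C7-C5 and S9-C4, and no bond is drawn as breaking. C7-N8 and C5-C4 are drawn as triple bonds in the reactants. The product carries a five-membered ring holding nitrogen and sulfur, with the pyridine ring and the ester side chain as its substituents. As drawn, from left to right, this step is a 1,3-dipolar cycloaddition of a nitrile sulfide to an alkyne.

Three questions are open. How high is the saddle point of this step? What becomes of that figure as vibrational terms enter, one kind of energy after another? And what becomes of it when the zero moves from the separated molecules to the complex that they form?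

As the convention for the energies, unless something else is named, an energy here is an electronic energy at ωB97M-V/def2-TZVP on geometries from B3LYP-D3(BJ)/def2-SVP in the gas phase, and a barrier is counted from the separated molecules. The bare electronic energy is the place to start, and the calculation gives a barrier of 6.5 kcal/mol in electronic energy above the separated molecules at ωB97M-V/def2-TZVP//B3LYP-D3(BJ)/def2-SVP in the gas phase. Zero-point energy comes next, with a barrier of 7.3 kcal/mol in electronic energy with zero-point energy above the separated molecules at ωB97M-V/def2-TZVP//B3LYP-D3(BJ)/def2-SVP in the gas phase. Enthalpy stands at a barrier of 6.9 kcal/mol in enthalpy above the separated molecules at ωB97M-V/def2-TZVP//B3LYP-D3(BJ)/def2-SVP in the gas phase. The harmonic free energy comes out as a barrier of 21.0 kcal/mol in free energy (harmonic, 1 atm) above the separated molecules at ωB97M-V/def2-TZVP//B3LYP-D3(BJ)/def2-SVP in the gas phase. Treating the low modes after Grimme gives a barrier of 21.5 kcal/mol in free energy (low modes after Grimme, 1 atm) above the separated molecules at ωB97M-V/def2-TZVP//B3LYP-D3(BJ)/def2-SVP in the gas phase.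

The standard state is the last choice on this line. A standard state names the pressure or concentration to which every species is referred when its free energy is counted, and for dissolved species that is a fixed concentration of solute. On the molar standard state, the harmonic treatment gives a barrier of 19.1 kcal/mol in free energy (harmonic, 1 M) above the separated molecules at ωB97M-V/def2-TZVP//B3LYP-D3(BJ)/def2-SVP in the gas phase. The Grimme treatment on that same standard state gives a barrier of 19.6 kcal/mol in free energy (low modes after Grimme, 1 M) above the separated molecules at ωB97M-V/def2-TZVP//B3LYP-D3(BJ)/def2-SVP in the gas phase.

Two molecules can also meet and form a complex, and that minimum offers a second zero for the count. How high does the saddle point stand above it? The calculation finds a barrier of 15.2 kcal/mol in electronic energy above the complex of the two partners at ωB97M-V/def2-TZVP//B3LYP-D3(BJ)/def2-SVP in the gas phase. From this same zero, the free energy on the molar standard state appears as a barrier of 16.9 kcal/mol in free energy (harmonic, 1 M) above the complex of the two partners at ωB97M-V/def2-TZVP//B3LYP-D3(BJ)/def2-SVP in the gas phase and, with the Grimme treatment, as a barrier of 16.1 kcal/mol in free energy (low modes after Grimme, 1 M) above the complex of the two partners at ωB97M-V/def2-TZVP//B3LYP-D3(BJ)/def2-SVP in the gas phase.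

Where does the step lead? The step has a reaction energy of -81.3 kcal/mol in electronic energy between the minima at the two ends of the path at ωB97M-V/def2-TZVP//B3LYP-D3(BJ)/def2-SVP in the gas phase. The path has a reaction energy of -71.9 kcal/mol in electronic energy between the minima at the two ends of the path at B3LYP-D3(BJ)/def2-SVP in the gas phase.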